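`N#Cc1cccc([C:9](=[CH2:2])[N-:5][N+:4]#[C:8]c2ccccc2)c1>>N#Cc1cccc([C:9]2=[N:5][N:4]=[C:8](c3ccccc3)[CH2:2]2)c1`

`FC(F)[C:9](=[CH2:2])[N-:5][N+:4]#[C:8]c1ccccc1>>FC(F)[C:9]1=[N:5][N:4]=[C:8](c2ccccc2)[CH2:2]1`

As drawn, from left to right, either reaction is a 1,5-electrocyclisation of an N-vinyl nitrile imine.

What stays the same in the 3-cyanophenyl member and the difluoromethyl member is the reacting chain of five atoms: C2, C9, N5, N4 and C8. In each reactant a terminal methylene carbon, C2, is double-bonded to C9. C9 is bonded to N5, which carries a formal negative charge; N5 is bonded to N4, which carries a formal positive charge; and N4 is triple-bonded to C8, which bears a phenyl group. C2 and C8 are the two ends of the chain. C8-C2 forms and closes the ring; it is the one new bond of the drawing, and no bond breaks as drawn. Within the chain, C9-C2 drops to a single bond, N5-C9 rises to a double bond, and C8-N4 is triple in the reactant and double in the product. The one group that is changed stands on C9. In the 3-cyanophenyl member it is a benzene ring bonded to C9 through one ring carbon, with a cyano group meta to that carbon; in the difluoromethyl member it is a carbon bearing two fluorine atoms and one hydrogen. C9 is next to C2, an end of the new bond, and is itself an end of both N5-C9 and C9-C2. Each product is a neutral five-membered ring with the two nitrogens adjacent, C2 as a ring methylene between C9 and C8, and the phenyl group on C8.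

All barriers here are electronic energies from one level, B3LYP-D3(BJ)/def2-SVP; either member's barrier starts from the reactant at its lowest located minimum; the energies in both media rest on the geometries optimised in the gas phase; gaps of 1.0 kcal/mol or less are left uncalled.

The 3-cyanophenyl member comes to a barrier of 16.5 kcal/mol in the gas phase, the difluoromethyl member to one of 18.2 kcal/mol; the gap is 1.7 kcal/mol, and the lower barrier is the 3-cyanophenyl member's.

In a conductor-like polarizable continuum model of acetonitrile the barrier is 16.5 kcal/mol for the 3-cyanophenyl member and 17.7 kcal/mol for the difluoromethyl member: the two lie 1.2 kcal/mol apart, and the 3-cyanophenyl member has the lower barrier.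

Between the gas phase and the conductor-like model of acetonitrile the two barriers move by 0.0 kcal/mol (the 3-cyanophenyl member) and -0.5 kcal/mol (the difluoromethyl member); with its sign, as the difluoromethyl member's barrier less the 3-cyanophenyl member's, the gap reads +1.7 kcal/mol and then +1.2 kcal/mol: a move of 0.5 kcal/mol.

Across 86 counted pairs of 59 reactions in this class, a gap moves by 0.4 kcal/mol in the median where a barrier moves by 0.5 kcal/mol (sizes alone), and by 0.7 kcal/mol or less in eight pairs of ten; where the gap is called in the gas phase, in 41 pairs, the order holds in the conductor-like model of acetonitrile in 29, turns in none and is too close to call in 12; this pair is one of those counted.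

Turning to a further pair of the class, the gap in the gas phase stands for the gap in the conductor-like model of acetonitrile, give or take 0.7 kcal/mol in eight cases of ten; a single barrier moves further, though by less than twice as much: 0.5 kcal/mol in the median against 0.4 kcal/mol; the 0.7 kcal/mol comes from the spread of the gaps' moves and holds nothing of the error of the continuum model.

With 0.5 kcal/mol, the move of this pair's gap lies within the 0.7 kcal/mol that eight of ten keep; the order of the two holds, with the 3-cyanophenyl member the lower in the gas phase as in the conductor-like model of acetonitrile.

How often such an estimate holds was counted on some computed cases of the class; for further cases it may hold less often.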